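Methyl groups sit on both nitrogens of the carbodiimide, and a benzene ring bearing two fluorines sits on the carboxyl carbon of the acid: `CN=[C:8]=[N:2]C.Fc1cc(F)cc([C:6](=[O:7])[OH:1])c1>>C/N=[C:8](/[NH:2]C)[O:7][C:6](c1cc(F)cc(F)c1)=[O:1]`. As drawn, from left to right, this step is an addition of a carboxylic acid to a carbodiimide over a ring of six, giving the O-acylisourea.

On the left stand two molecules. In the carbodiimide, C8 is the central carbon, with a double bond to N2 on one side and a double bond to the other nitrogen on the other side. These two nitrogens are the only neighbours of C8. The other molecule is a difluorobenzoic acid. Its carboxyl carbon C6 is bonded to the carbonyl oxygen O7, to the hydroxyl oxygen O1, which holds H1, and to the benzene ring. The two fluorines stand meta to the ring carbon that bears C6, and the other three open ring positions carry hydrogen.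

On the right stands one molecule, the O-acylisourea, which holds the atoms of both partners. Two bonds are new on this side: C8-O7 and N2-H1. One bond is gone: O1-H1. H1 passes from O1 to N2. N2-C8 drops to a single bond, and O7-C6 drops to a single bond as well, while C6-O1 rises to a double bond. O1, the hydroxyl oxygen on the left, is the carbonyl oxygen on the right, and O7 bridges C6 and C8. In the product C8 has three neighbours: N2, O7 and the other nitrogen, which it holds by a double bond. N2 carries the former H1 and its methyl group.

By reaction energy is meant the difference between the separate, relaxed molecules of the two sides; only the level of the energy changes: the geometries are those of B3LYP-D3(BJ)/def2-SVP; all energies are electronic energies in the gas phase. From B3LYP/def2-SVP to B3LYP-D3(BJ)/def2-SVP this step's reaction energy goes from -15.5 kcal/mol to -20.8 kcal/mol: a shift of -5.3 kcal/mol. Among the 49 steps counted for this class, the shift has its median at -5.4 kcal/mol; -6.6 kcal/mol to -4.8 kcal/mol holds eight of ten; this step, one of those counted, lies inside that span. For a further step of this class, its reaction energy at B3LYP/def2-SVP less 5.4 kcal/mol stands for the one at B3LYP-D3(BJ)/def2-SVP, allowing 1.2 kcal/mol (how far the span above reaches from its median); what the margin covers is the shift's spread among the counted steps, not the error of either level. This step by the rule: -15.5 kcal/mol less 5.4 kcal/mol comes to -20.9 kcal/mol, against -20.8 kcal/mol at B3LYP-D3(BJ)/def2-SVP, 0.1 kcal/mol away, inside the margin.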